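`C[C:10](=[O:4])[C:2](c1ccccn1)=[C:6]=[O:3].C[C:1]#[CH:8]`

An acetyl group and a pyridine ring sit on C2 in the left-hand molecule of `C[C:10](=[O:4])[C:2](c1ccccn1)=[C:6]=[O:3].C[C:1]#[CH:8]>>C[c:10]1[o:4][cH:8][c:1](C)[c:6](=[O:3])[c:2]1-c1ccccn1`. The acetyl group joins C2 through its carbonyl carbon C10, which bears O4 and a methyl group. The pyridine ring joins C2 through the ring carbon next to its nitrogen. C2 also has a double bond to C6, the ketene carbon, and C6 has a double bond to O3.

As drawn, from left to right, this step is a [4+2] cycloaddition of an alpha-oxoketene with an alkyne to a 4H-pyran-4-one.

Which atoms take part from each molecule? In `C[C:10](=[O:4])[C:2](=[C:6]=[O:3])c1ccccn1`, O4, C10, C2 and C6 form a chain of four atoms, with O4 and C6 at its ends. In `[CH:8]#[C:1]C`, propyne, the triple bond joins C8 and C1. C8 bears a hydrogen and C1 bears a methyl group.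

Which ends meet? The labels pair O4 with C8 and C6 with C1. O4-C8 forms, and C6-C1 forms. These are the two new bonds, and each links one molecule to the other. The acetyl oxygen therefore ends up on the alkyne carbon with the hydrogen, and the ketene carbon on the alkyne carbon with the methyl group.

What becomes of the bonds already present? O4-C10 drops to a single bond. C2-C6 drops to a single bond. C10-C2 rises to a double bond. C8-C1, a triple bond in the alkyne, is a double bond in the product. O3 stays on C6 as a carbonyl oxygen.

What is new in the product? `C[c:10]1[o:4][cH:8][c:1](C)[c:6](=[O:3])[c:2]1-c1ccccn1` holds a new six-membered ring with one oxygen among its members. Methyl groups stand on C10 and C1, the pyridine ring on C2, and the one ring hydrogen on C8.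

Counted from the separated molecules; in this class two molecules meet at the saddle point; all at B3LYP-D3(BJ)/def2-SVP, geometries and harmonic frequencies too, as ideal gases at 298.15 K and 1 atm each.

From electronic to Gibbs free energy a barrier adds three changes: zero-point energy, thermal enthalpy, and entropy times minus the temperature.

The barrier goes from 21.1 kcal/mol in electronic energy to 34.0 kcal/mol in free energy: by +12.9 kcal/mol.

Two molecules become one unit at the saddle point, so free motion turns into vibration: the entropy term alone comes to +12.4 kcal/mol.

Over 239 counted reactions of the class: a median of +12.7 kcal/mol, +11.4 kcal/mol to +13.9 kcal/mol for four in five; here it lies inside that range.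

Among these reactions a correction of +12.7 kcal/mol brought the electronic barrier to the one in free energy, within a margin of 1.3 kcal/mol, in at least four cases in five.

For this reaction the sum is 33.8 kcal/mol, the computed barrier 34.0 kcal/mol: a gap of 0.2 kcal/mol, inside the margin.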